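The forecaster thought at once of a fragmentation through a ring of six reacting atoms. The starting material `[CH2:2]=[CH:7][C:4](=C)[C:8]1([NH2:6])CN1` carries an amino group on an aziridine carbon, C8, and that same carbon is joined to C4 of a diene. With labels the change reads `C=[C:4]([CH:7]=[CH2:2])[C:8]1([NH2:6])CN1>>C=[C:4]=[CH:7][CH3:2].[H]/[N:6]=[C:8]1/CN1`. As drawn, the amino hydrogen H6 leaves N6, so N6-H6 breaks. It lands on the terminal carbon of the diene, where C2-H6 forms. The link between the two parts of the molecule, C8-C4, breaks. What remains is an allene, `C=C=CC`, and an imine on the three-membered ring, `[H]/N=C1/CN1`.

The forecaster reasoned that all changes would happen in one move with no build-up of charge. It reasoned that the cost would come from shifting six electrons at once and from how much the fragments cost to make. The forecaster judged the bond from nitrogen to hydrogen to be a strong one to give up. It thought that an imine hanging off an aziridine should be a poor reward, and that an allene should be a poorer pi system than the diene being destroyed. Both products were thus expected to lie above the starting material, and the transition state was expected to pay for much of that. The barrier should therefore come out above what the forecaster pictured for the same fragmentation with a carbon as hydrogen donor.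

On geometry, the forecaster pictured the hydrogen about midway in its transfer, with the new bond to C2 expected to be stretched beyond a normal carbon-hydrogen bond. The link between C8 and C4 should be elongated but not yet severed, since the forecaster thought the developing imine would help C8 change its shape. It reasoned that hydrogen and heavy atoms would both be about midway, so the transition state was guessed to be central.

Now to the calculation. It finds that the path runs in one stage, and the saddle point has a single imaginary frequency of 1223i cm-1. The geometry there shows C2-H6 at 1.30 Å and N6-H6 at 1.41 Å and C8-C4 at 2.14 Å at the transition state. For reference, the starting geometry has N6-H6 measuring 1.02 Å at the reactant end of the path and C8-C4 measuring 1.51 Å. A word on definitions: the charges are IAO charges and the bond orders are of Wiberg's kind, in the IAO basis, at B3LYP-D3(BJ)/def2-SVP. By that count, the three forming and breaking bonds have made 59% of their change in bond order on average at the transition state. In the calculated vibration that carries the molecule over the top, of the stretching of the three forming and breaking bonds in the imaginary mode, N6-H6 makes up 53%, and of the stretching of the three forming and breaking bonds in the imaginary mode, C8-C4 makes up 2%.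

For the energies, unless something else is named, an energy here is an electronic energy at ωB97M-V/def2-TZVP on geometries from B3LYP-D3(BJ)/def2-SVP in the gas phase, and a barrier is counted from the minimum at the reactant end of the path. The calculation gives a barrier of 74.9 kcal/mol in electronic energy above the minimum at the reactant end of the path at ωB97M-V/def2-TZVP//B3LYP-D3(BJ)/def2-SVP in the gas phase. Across the whole step it gives a reaction energy of 36.8 kcal/mol in electronic energy between the minima at the two ends of the path at ωB97M-V/def2-TZVP//B3LYP-D3(BJ)/def2-SVP in the gas phase.

The verdicts come item by item. On the new bond to hydrogen: the blind forecast of 1.45 Å for C2-H6 at the transition state came out 0.15 Å too long, which counts as a hit. On the bond between the two fragments: the forecast of 2.05 Å for C8-C4 came out 0.09 Å too short, which counts as a hit. On the place of the saddle point along the path: the blind forecast that the transition state would be central holds: the saddle point is central. On the height of the climb: the blind forecast of 42.0 kcal/mol for the barrier in electronic energy above the minimum at the reactant end of the path at ωB97M-V/def2-TZVP//B3LYP-D3(BJ)/def2-SVP in the gas phase came out 32.9 kcal/mol too low.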